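`CO[B:5](OC)[CH2:9][C:7](CC#N)=[O:2]`

What happens to the boron in this ketone, which bonds change, and how high is the barrier of the step?

Start with the groups around the reacting atoms. Boron B5 carries two methoxy groups, and its third bond goes to C9, a methylene carbon. C9 is joined to C7, the carbonyl carbon, and C7 holds O2 by a double bond. The remaining substituent on C7 is a second methylene, and that one carries the cyano group. The reaction as drawn is `CO[B:5](OC)[CH2:9][C:7](CC#N)=[O:2]>>CO[B:5](OC)[O:2][C:7](CC#N)=[CH2:9]`. As drawn, from left to right, this step is a 1,3-shift of boron from carbon to oxygen in an alpha-boryl ketone.

Now take the drawing atom by atom. In the reactant, B5 and O2 are not bonded to each other: C9 and C7 stand between them, in the chain B5, C9, C7, O2. All four reacting atoms lie in that chain, and four bonds change among them. B5-O2 forms and B5-C9 breaks. C9-C7 rises to a double bond, and C7-O2 drops to a single bond. No hydrogen moves: C9 has two hydrogens on both sides of the arrow, and C7 has none on either side. No atom enters or leaves, so reactant and product are isomers.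

What is new in the product is the boron-oxygen bond to O2 and the carbon-carbon double bond. Boron now bears three oxygens, O2 links it to C7, and C9 is a terminal methylene. The two methoxy groups stay on boron, and the cyano-bearing methylene stays on C7.

Counted from the reactant at its lowest located minimum: electronic energies, gas phase, geometries from B3LYP-D3(BJ)/def2-SVP throughout. This step's barrier reads 28.5 kcal/mol at M06-2X/def2-TZVP and 28.9 kcal/mol at ωB97M-V/def2-TZVP, a move by +0.4 kcal/mol. For that change the class's median is +0.5 kcal/mol over 50 steps computed alike; eight of ten lie between +0.1 kcal/mol and +1.0 kcal/mol; this step lies inside that span. Between M06-2X/def2-TZVP and ωB97M-V/def2-TZVP the class's median move is small, +0.5 kcal/mol: on a next step of this class computed alike it is the allowance that counts: 0.5 kcal/mol around the barrier at M06-2X/def2-TZVP with the median added, as in eight of ten or more of these steps. On this step itself 28.5 kcal/mol with the median added gives 29.0 kcal/mol, 0.1 kcal/mol from the 28.9 kcal/mol at ωB97M-V/def2-TZVP: within that allowance; with nothing added the two barriers lie 0.4 kcal/mol apart; this step is one of the 50 steps counted.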